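The bonds to be made and broken carry their atom labels in `O=[C:5]=[CH:7]F.CCO[CH:2]=[CH2:3]>>CCO[C@H:2]1[C@H:7](F)[C:5](=O)[CH2:3]1`. The step drawn here, read from left to right, is a [2+2] cycloaddition of a ketene with an alkene to a cyclobutanone. Two bonds have to be made, C7-C2 and C5-C3. No bond breaks outright: C7-C5 drops to a single bond, and C3-C2 drops to a single bond. The ketene here is fluoroketene. Its central carbon, C5, carries the oxygen by a double bond and is doubly bonded to C7 on its other side. C5 bears no hydrogen. C7, the end carbon of the unit, bears one hydrogen and the fluorine. The alkene is ethyl vinyl ether. Its C2 bears one hydrogen and the ethoxy oxygen, and its C3 is a plain methylene end with two hydrogens. The ethyl group stays outside the reacting atoms, attached through its oxygen to C2, and none of its atoms appears among the bonds that change. Neither partner carries a formal charge as drawn. The labels give the pairing: C7, the carbon with the fluorine, joins C2, the carbon with the ethoxy group, and C5, the carbon with the oxygen, joins C3, the methylene end. What is new in the product is a four-membered carbon ring of C2, C7, C5 and C3, with C5 as its ketone carbon. Fluorine and the ethoxy group now stand on neighbouring ring carbons, and the drawing fixes the configuration at both C7 and C2. Geometries from B3LYP-D3(BJ)/def2-SVP; on them electronic energies in the gas phase, barriers from the separated molecules. This step's barrier reads 2.5 kcal/mol at B3LYP-D3(BJ)/def2-SVP and 4.5 kcal/mol at B3LYP-D3(BJ)/def2-TZVP, a move by +2.0 kcal/mol. Its class, 86 steps computed alike, has a median of +2.9 kcal/mol for that change, with eight of ten from +2.0 kcal/mol to +4.0 kcal/mol: this step lies at the lower edge of that span. The barrier at B3LYP-D3(BJ)/def2-SVP with the class's median added came within 1.1 kcal/mol of the barrier at B3LYP-D3(BJ)/def2-TZVP in eight of ten or more of these steps: allow for as much on a next step of the class. On this step itself 2.5 kcal/mol with the median added gives 5.4 kcal/mol, 0.9 kcal/mol from the 4.5 kcal/mol at B3LYP-D3(BJ)/def2-TZVP: within that allowance.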